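The question is which bonds change in the step `C/[N:1]=[C:7](\c1ccc(C(F)(F)F)cc1)[O:9][C:8](C)=O>>C[N:1]([C:7](c1ccc(C(F)(F)F)cc1)=[O:9])[C:8](C)=O` and how high its barrier is.

N1-C8 has to form and O9-C8 has to break: one bond is made and one is broken. Two further changes lie in the chain N1, C7, O9: C7-O9 rises to a double bond and C7-N1 drops to a single bond.

The answer starts from the reactant, `C/[N:1]=[C:7](/[O:9][C:8](C)=O)c1ccc(C(F)(F)F)cc1`. N1 carries a methyl group and is joined to C7 by a double bond. C7 also bears an aryl ring, which has a trifluoromethyl group para to C7, and it has a single bond to O9. O9 links C7 to C8, the carbonyl carbon of the acetyl group. So the acetyl group stands on oxygen, and N1 has two neighbours, its methyl carbon and C7.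

The product, `C[C:8](=O)[N:1](C)[C:7](=[O:9])c1ccc(C(F)(F)F)cc1`, has the same atoms in a new arrangement. N1 now has three carbon neighbours: the methyl carbon, C7 and C8. O9 has C7 as its one neighbour and is a carbonyl oxygen. C7 and C8 are thus both carbonyl carbons, and both are attached to N1. The two structures are isomers: one molecule goes in and one comes out, and the acetyl group has passed from O9 to N1 within that molecule.

C8 has three neighbours on both sides. Two of them are the same throughout, its methyl carbon and its carbonyl oxygen. The third is O9 in the reactant and N1 in the product. The aryl ring stays on C7 with its trifluoromethyl group untouched. That completes the account of the bonds, and the barrier of the step comes next.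

Each number in a solvent rests on single points at the gas-phase geometries, in electronic energy at B3LYP-D3(BJ)/def2-SVP, and is set against the gas phase; the barrier is counted from the minimum at the reactant end of the path; up to 0.5 kcal/mol counts as about the same.

The calculation finds a barrier of 15.6 kcal/mol in the gas phase.

In the conductor-like model acetonitrile lowers the barrier by 0.7 kcal/mol and toluene lowers it by 0.3 kcal/mol: the second counts as about the same as in the gas phase.

The methyl group on N1 stays on N1 in the product.

In SMD acetonitrile lowers the barrier by 1.0 kcal/mol and toluene lowers it by 1.1 kcal/mol.

Between the conductor-like model and SMD the barrier differs most for toluene: by 0.8 kcal/mol, SMD's being the lower.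

By charge is meant the IAO charge.

The labelled atoms are N1, the nitrogen bearing the methyl group, C7, the carbon bearing the aryl ring, O9, the oxygen bonded to C7, and C8, the carbonyl carbon of the acetyl group; at them N1-C8 forms, O9-C8 breaks, C7-O9 rises to a double bond and C7-N1 drops to a single bond.

The labelled atoms bear about as much charge, whatever its sign, at the transition state as at the reactant end of the path.

Of every 100 steps computed alike whose labelled atoms bear about as much charge, signs aside, at the transition state, acetonitrile in the conductor-like model lowers the barrier in 51, leaves it about the same in 33 and raises it in 16: this step is one of the 51 with the lower barrier; in SMD acetonitrile lowers this step's barrier.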